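`CC(=O)[C:8](C(C)=O)=[S+:1][O-:2].c1coc([C:3]#[CH:5])n1`

The bonds to make are C8-C3 and O2-C5, and the reaction as drawn is `CC(=O)[C:8](C(C)=O)=[S+:1][O-:2].c1coc([C:3]#[CH:5])n1>>CC(=O)[C:8]1(C(C)=O)[S:1][O:2][CH:5]=[C:3]1c1ncco1`. I start with the left side. C8 carries two acetyl groups and is double-bonded to S1. S1 holds the formal plus charge and is joined to O2, which holds the formal minus charge. So C8, S1 and O2 make a chain of three atoms. The partner has a carbon-carbon triple bond, C3-C5. C5 is the terminal carbon and bears a hydrogen. C3 bears an oxazole ring, joined at the ring carbon between oxygen and nitrogen. As drawn, from left to right, this step is a 1,3-dipolar cycloaddition of a sulfine (a thiocarbonyl oxide) to an alkyne.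

Now the bookkeeping, straight from the drawing. C8 bonds to C3. O2 bonds to C5. Two bonds form and none breaks. C8-S1 drops to a single bond. C3-C5 is triple on the left and double on the right. I count the ring on the right: C8, S1, O2, C5, C3. That makes a five-membered ring. S1 stays joined to both C8 and O2, so the chain stays inside the ring. The two acetyl groups are still on C8, and the oxazole ring is still on C3. C5 keeps its hydrogen. Both formal charges are gone on the right. That settles the drawing, and I move on to the path.

I need my conventions in place. What follows is electronic energy at B3LYP-D3(BJ)/def2-SVP in the gas phase, with each barrier counted from the complex of the two partners, wherever nothing else is named. Bond orders are Wiberg bond orders in the IAO basis.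

I commit to two pairs of atoms and follow them. Where do the atoms of C8-C3 and O2-C5 stand at a point on the climb? In the computed path, 26% into the stretch of the path in which the bonds change, the electronic energy at B3LYP-D3(BJ)/def2-SVP in the gas phase stands at 18.2 kcal/mol above the complex of the two partners; C8-C3 is 2.53 Å long (bond order 0.15), O2-C5 is 2.08 Å long (0.25).

Next I go to the top. How high is it? The calculation gives a barrier of 19.7 kcal/mol at B3LYP-D3(BJ)/def2-SVP in the gas phase, in electronic energy, above the complex of the two partners. Beside it stands a barrier of 28.6 kcal/mol at ωB97M-V/def2-TZVP//B3LYP-D3(BJ)/def2-SVP in the gas phase, in electronic energy, above the complex of the two partners.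

Where does the transition state lie? 36% of the stretch of the path in which the bonds change lies before the transition state.

Is this transition state early or late? Early or late is judged here by the bond orders: on average the two forming bonds have come 30% of their way at the transition state (early under 40%, late over 60%), which makes it early; the place on the way, in per cent of the stretch, is a second measure.

Along the path the bonds change in one stage.

I cross the top and keep my eyes on the same two pairs. Back to C8-C3 and O2-C5. On the computed path, 96% into the stretch of the path in which the bonds change, the electronic energy at B3LYP-D3(BJ)/def2-SVP in the gas phase stands at 37.0 kcal/mol below the complex of the two partners; C8-C3 is 1.66 Å long (bond order 0.91), O2-C5 is 1.36 Å long (1.11). The point at 96% of that stretch is not the path's end: its energy stands 21.3 kcal/mol above the minimum at the product end of the path. In the calculation, the step carries a -58.3 kcal/mol reaction energy at B3LYP-D3(BJ)/def2-SVP in the gas phase, in electronic energy, between the minima at the two ends of the path. Oxidised sulfur needs a larger basis than def2-SVP. B3LYP-D3(BJ)/def2-SVP puts this step's reaction energy too low: on the same geometries ωB97M-V/def2-TZVP gives -49.6 kcal/mol.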